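Student: What happens in this step, and how high is its barrier?

Tutor: Read the groups off the reaction as drawn, `O=C1C=CC(=O)[CH:1]=[C:5]1Cl.C[C:10](=[O:2])[O:7][OH:3]>>O=C1C=CC(=O)[C@@H:1]2[C@@:5]1(Cl)[O:3]2.C[C:10]([OH:2])=[O:7]`: C5 carries a chlorine and C1 a hydrogen, and each of these two carbons is joined to a ring carbonyl carbon. As drawn, from left to right, this step is an epoxidation of an alkene by a peracid (the Prilezhaev reaction). The alkene partner is a chlorinated benzoquinone, a six-membered ring with two ketone groups and two carbon-carbon double bonds. C5-C1 is the double bond that reacts; the other one, which carries only hydrogens, is untouched as drawn. The second partner is peracetic acid. Its chain starts at a methyl group on C10, and C10 holds a double bond to O2 and a single bond to O7. From O7 the chain runs on to O3, which bears H3.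

Now follow O3. It leaves the peracid and ends up bound to both alkene carbons: C5-O3 and C1-O3 form, O3-O7 breaks, and C5-C1 drops to a single bond. H3 passes to the carbonyl oxygen of the peracid, so O3-H3 breaks and H3-O2 forms. Around C10, the bond C10-O2 drops to a single bond and C10-O7 rises to a double bond.

What is new in the quinone product is a three-membered ring of C1, C5 and O3, fused to the six-membered ring, with the chlorine on C5 and the hydrogen on C1. The peracid has become acetic acid.

Counted from the separated molecules: electronic energies, gas phase, geometries from B3LYP-D3(BJ)/def2-SVP throughout. This step's barrier reads 21.9 kcal/mol at B3LYP/def2-SVP and 17.5 kcal/mol at B3LYP-D3(BJ)/def2-SVP, a move by -4.4 kcal/mol. Its class, 149 steps computed alike, has a median of -4.3 kcal/mol for that change, with eight of ten from -5.4 kcal/mol to -3.5 kcal/mol: this step lies inside that span. What to allow for on a next step of this class computed alike: 1.1 kcal/mol around the barrier at B3LYP/def2-SVP with the class's median added, as in eight of ten or more of these steps. Held against this step: the sum, 17.6 kcal/mol, lies 0.1 kcal/mol from the barrier at B3LYP-D3(BJ)/def2-SVP, 17.5 kcal/mol: inside the allowance. B3LYP-D3(BJ)/def2-SVP puts this step's barrier too low: on the same geometries ωB97M-V/def2-TZVP gives 31.4 kcal/mol.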